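`C1COC([c:11]2[n:7][n:10][cH:8][n:4][n:6]2)O1.CO[C:1]#[CH:3]`

Which bonds have to be made and broken, starting from C8 and C11? You can read them off the reaction: `C1COC([c:11]2[n:7][n:10][cH:8][n:4][n:6]2)O1.CO[C:1]#[CH:3]>>CO[C:1]1=[CH:3][C@@:11]2(C3OCCO3)[N:7]=[N:10][C@@H:8]1[N:4]=[N:6]2`. The step drawn here, read from left to right, is a Diels-Alder reaction of an azine with an alkyne.

What are you looking at on the left? One molecule, `[cH:8]1[n:10][n:7][c:11](C2OCCO2)[n:6][n:4]1`, is a six-membered ring of four nitrogens and two carbons, running C11, N7, N10, C8, N4, N6. Its C8 carries a hydrogen. Its C11 carries a dioxolanyl group, a five-membered ring of two oxygens and three carbons, attached through the carbon between the two oxygens. The partner, `[CH:3]#[C:1]OC`, is an alkyne: C1 carries a methoxy group, and C3 carries a hydrogen.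

And on the right? The product, `CO[C:1]1=[CH:3][C@:11]2(C3OCCO3)[N:6]=[N:4][C@H:8]1[N:10]=[N:7]2`, is a bicycle. C8 and C11 are its bridgeheads, and three bridges of two atoms each run between them: C1-C3, N10-N7 and N4-N6.

Which bonds are new? C8-C1 forms, joining the ring carbon that bears hydrogen to the alkyne carbon that bears the methoxy group. C11-C3 forms, joining the ring carbon that bears the dioxolanyl group to the alkyne carbon that bears hydrogen.

Which bonds are gone? You will find no bond that breaks outright. C1-C3 is a triple bond on the left and a double bond on the right. In the product, C8-N4, C8-N10, N6-C11 and N7-C11 are drawn as single bonds, and N4-N6 and N10-N7 are drawn as double bonds.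

Electronic energies in the gas phase are used throughout; both levels are run on one set of geometries, from B3LYP-D3(BJ)/def2-SVP; each reaction energy is taken between the separate, relaxed molecules of the two sides. This step's reaction energy is -47.4 kcal/mol at M06-2X/def2-TZVP and -51.0 kcal/mol at ωB97M-V/def2-TZVP; that is a shift of -3.6 kcal/mol. Over 182 counted steps of this class, the shift has its median at -3.1 kcal/mol; -4.0 kcal/mol to -2.2 kcal/mol holds eight of ten; among those counted, this step lies inside that span. On a further step of the class, its reaction energy at M06-2X/def2-TZVP less 3.1 kcal/mol stands for the one at ωB97M-V/def2-TZVP, give or take 0.9 kcal/mol, as far as that span reaches from the median; such a margin covers the move from one level to the other and says nothing of the error left at the second. Applied to this step, the rule turns -47.4 kcal/mol into -50.5 kcal/mol (less 3.1 kcal/mol); the value computed at ωB97M-V/def2-TZVP is -51.0 kcal/mol, 0.5 kcal/mol away, inside the margin; if the 3.1 kcal/mol is left out, the gap comes to 3.6 kcal/mol.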